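The question is how high the barrier of the step `COC[CH2:7][OH:9].C/[N:1]=[CH:5]/CCC#N>>COC[CH:7]=[O:9].C[NH:1][CH2:5]CCC#N` lies and what its transition state looks like.

At first sight of the structures the forecaster pictured a concerted transfer of H7 from C7 to C5 and of H9 from O9 to N1 through one cyclic arrangement. As drawn, from left to right, this step is an uncatalysed transfer of two hydrogens from an alcohol to an imine. Partner A is `COC[CH2:7][OH:9]`, which bears H9, C7, H7 and O9, and partner B is `C/[N:1]=[CH:5]/CCC#N`, which bears N1 and C5. As drawn, partner A has O9 and H7 on C7, and a methoxymethyl group also stands on C7. Partner B has a double bond C5-N1, a methyl group on N1 and on C5 a two-carbon chain ending in a cyano group. Two bonds form, H7-C5 and H9-N1, and two break, H7-C7 and O9-H9, while C7-O9 rises to a double bond and C5-N1 drops to a single bond.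

The forecaster reasoned that two neutral partners with neither metal nor acid would leave the imine unpolarized. It expected the hydride to leave a carbon with only modest activation. The forecaster judged that the methoxymethyl group would stabilize the alkoxide-like character on O9 only weakly. It thought the cyano group too remote to help at C5 and the methyl on N1 a plain alkyl. The forecaster concluded that the barrier should be that of a neutral uncatalysed transfer with no help from either partner. The forecaster expected the overall change to be close to thermoneutral, so it reasoned that the transition state should lie near the middle of the path. H7 should then stand roughly midway between the two carbons, with both distances stretched. The forecaster expected H7-C7 to be shorter than H7-C5 because the proton transfer to nitrogen should run a little ahead.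

Now to the calculation. The optimised saddle point carries a single imaginary frequency of 928i cm-1. The path has a single stage. The carbon-hydrogen bond at C5 is the place to begin. In the optimised structures stand H7-C5 measuring 1.12 Å at the product end of the path and H7-C5 measuring 1.56 Å at the transition state. The forecast of 1.42 Å for H7-C5 was 0.14 Å too short. The bond that H7 leaves comes next. Here the calculation has H7-C7 measuring 1.11 Å at the reactant end of the path and H7-C7 measuring 1.27 Å at the transition state. Regarding this second distance, the forecast of 1.34 Å for H7-C7 was 0.07 Å too long, which counts as a hit. H9 is bound with O9-H9 measuring 0.98 Å at the reactant end of the path and H9-N1 measuring 1.02 Å at the product end of the path. The saddle point holds it with O9-H9 measuring 1.42 Å at the transition state and H9-N1 measuring 1.12 Å.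

The energy of this arrangement is the next question. Unless something else is named, an energy here is an electronic energy at ωB97M-V/def2-TZVP on geometries from B3LYP-D3(BJ)/def2-SVP in the gas phase and a barrier is counted from the complex of the two partners. Split by partner, the 72.2 kcal/mol of electronic energy to distort partner A, the 12.8 kcal/mol of electronic energy to distort partner B and the electronic interaction energy of -65.3 kcal/mol between them add up to the barrier of 19.7 kcal/mol in electronic energy above the separated molecules at B3LYP-D3(BJ)/def2-SVP in the gas phase. On the frontier orbitals, the gap from the HOMO of partner A to the LUMO of partner B at B3LYP-D3(BJ)/def2-SVP, 6.4 eV, is smaller than the gap from the HOMO of partner B to the LUMO of partner A at B3LYP-D3(BJ)/def2-SVP, 8.3 eV. The step as a whole comes to a reaction energy of 1.2 kcal/mol between the minima at the two ends of the path, in electronic energy at ωB97M-V/def2-TZVP//B3LYP-D3(BJ)/def2-SVP in the gas phase. The height asked for in the question is a barrier that comes to 36.0 kcal/mol above the complex of the two partners, in electronic energy at ωB97M-V/def2-TZVP//B3LYP-D3(BJ)/def2-SVP in the gas phase. The blind forecast of 35.0 kcal/mol for the barrier in electronic energy above the complex of the two partners at ωB97M-V/def2-TZVP//B3LYP-D3(BJ)/def2-SVP in the gas phase was 1.0 kcal/mol too low, which counts as a hit.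

What remains is the look of the transition state. Charges are IAO charges and bond orders are Wiberg bond orders in the IAO basis, at B3LYP-D3(BJ)/def2-SVP. Charge moves between the partners: partner A has taken up 0.05 e of charge at the transition state, and partner B has given up 0.05 e of charge at the transition state. At C7 the calculation has a charge of -0.04 e on C7 at the reactant end of the path and a charge of 0.07 e on C7 at the transition state. Among the bonds to hydrogen, the bond order of H9-N1 at the transition state, 0.64, is larger than that of H7-C5, 0.31, and the bond order of H7-C7 at the transition state, 0.60, is larger than that of O9-H9, 0.25. For the two bonds between heavy atoms the calculation assigns a bond order of 1.30 for C7-O9 at the transition state and a bond order of 1.42 for C5-N1. The motion across the saddle point is shared out so that O9-H9 makes up 35% of the stretching of the four forming and breaking bonds in the imaginary mode, and H7-C5 makes up 31% of the stretching of the four forming and breaking bonds in the imaginary mode. Counted as progress, H7-C5 has made 34% of its change in bond order at the transition state, and H7-C7 has made 36% of its change in bond order. On the side of the oxygen and the nitrogen, O9-H9 has made 69% of its change in bond order, and H9-N1 has made 67% of its change in bond order. Finally, on average the four forming and breaking bonds stand at 52% of their change in bond order, alongside a synchronicity of 0.79 at the transition state. The blind forecast that the transition state would be central holds: this is a central transition state.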